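Student: How high is the barrier for opening this ring, and what does the transition state look like?

On seeing the structures, the forecaster thought of a ring opening joined to a hydrogen shift. Let me set the structures down, then retell that reasoning. The reactant is `[o+]1[cH:4][nH:6][c:3]([NH-:8])[cH:1]1`, a ring of five atoms with a formal positive charge on the ring oxygen and a formal negative charge on the exocyclic nitrogen N8. The product is the open chain `[H]/[N:6]=[CH:4]/O[CH2:1][C:3]#[N:8]`, drawn without formal charges. Between the two pictures N8-H8 breaks, N6-C3 breaks and C1-H8 forms. In the product C3 and N8 make up a cyano group, and N6 and C4 are drawn with a double bond.

The forecaster reasoned that the hydrogen would have to shift within a tight arrangement of four atoms, and it reasoned that this should make the barrier greater than that of a plain bond rupture. Against this, the forecaster argued that the reactant's separated charges should count in favour of the step. It reasoned that cleavage of the ring bond would let the anionic nitrogen become part of a neutral cyano group, and it expected the oxygen to give up its positive charge. The forecaster concluded that the energy should fall sharply toward the neutral product. It thought that the ring would have to give before the hydrogen could shift, so it expected N6-C3 to be well stretched at the transition state. For N8-H8 it expected only a slight stretch. Weighing the tight shift against the relief of charge separation, the forecaster expected a barrier of middling height and a central transition state.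

Now the calculation, geometry before energy. In the reactant the calculation gives N8-H8 measuring 1.01 Å in the reactant as the data set optimised it and N6-C3 measuring 1.43 Å. The saddle point shows lengths of 1.48 Å for N8-H8 and 1.49 Å for N6-C3 and 1.43 Å for C1-H8 at the transition state. The reacting atoms there form a ring of seven atoms. For the electronic side of the picture, bond orders are Wiberg bond orders in the IAO basis and charges are IAO charges, at B3LYP-D3(BJ)/def2-SVP on the data set's geometries. The calculation gives a bond order of 0.35 for N8-H8 at the transition state, a bond order of 0.84 for N6-C3 and a bond order of 0.48 for C1-H8. On how far each bond has come: N8-H8 has made 64% of its change in bond order, and N6-C3 has made 15% of its change in bond order. For the new bond to carbon, C1-H8 has made 52% of its change in bond order. On the ring bond and the two bonds to hydrogen: at the transition state, N6-C3 is less advanced than N8-H8, and C1-H8 is further along than N6-C3 at the transition state. Over all of them, the three forming and breaking bonds have made 44% of their change in bond order on average at the transition state. The bond that becomes the cyano group has a bond order of 2.01 for C3-N8, and its nitrogen carries -0.63 e on N8 in the reactant as the data set optimised it and -0.48 e on N8 at the transition state.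

Your question about height needs a convention: energies are given in electronic energy at ωB97X-D3/def2-TZVP in the gas phase, unless something else is named, and a barrier is counted from the reactant as the data set optimised it. The energies at ωB97X-D3/def2-TZVP are those of the data set of Grambow, Pattanaik and Green; the set checked that the motion of the imaginary mode fits the bonds that change and reports no path followed down from the saddle point; bond orders, charges and any energy named at B3LYP-D3(BJ)/def2-SVP are ours, on the data set's geometries. The data set lists this step in the opposite direction: the side told here as the reactant is the one that it lists as the product, and the barrier told here is counted from the data set's own energies of the saddle point and of that side. For the ring opening the calculation gives a barrier in electronic energy at ωB97X-D3/def2-TZVP in the gas phase (above the reactant as the data set optimised it) that comes to 77.0 kcal/mol. Between the two sides it gives a -23.2 kcal/mol reaction energy in electronic energy at ωB97X-D3/def2-TZVP in the gas phase (between the two sides as the data set optimised them). For the back reaction it gives a reverse barrier in electronic energy at ωB97X-D3/def2-TZVP in the gas phase (above the product as the data set optimised it) that comes to 100.2 kcal/mol.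

That leaves the verdicts, item by item. On the bond from nitrogen to hydrogen: the blind forecast of 1.25 Å for N8-H8 at the transition state came out 0.23 Å too short. On the ring bond: the forecast of 1.90 Å for N6-C3 came out 0.41 Å too long. On the position of the transition state: the blind forecast that the transition state would be central holds: this is a central transition state. On the barrier: the blind forecast of 28.0 kcal/mol for the barrier in electronic energy at ωB97X-D3/def2-TZVP in the gas phase (above the reactant as the data set optimised it) came out 49.0 kcal/mol too low.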